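`Clc1ccc([N:9]=[N+:1]=[N-:4])cc1.CCO[C:3]#[CH:7]`

I start with the drawn structures. N9 of the azide carries the chlorophenyl ring. C3 of the alkyne carries the ethoxy group, and C7, at its other end, carries a hydrogen. The reaction is `Clc1ccc([N:9]=[N+:1]=[N-:4])cc1.CCO[C:3]#[CH:7]>>CCO[c:3]1[n:9](-c2ccc(Cl)cc2)[n:1][n:4][cH:7]1`.

The step drawn here, read from left to right, is a 1,3-dipolar cycloaddition of an azide to an alkyne.

What has to happen? N9-C3 forms. N4-C7 forms. Those are the two new bonds. The product has a ring of five atoms: N9, N1, N4, C7 and C3. N9 keeps its chlorophenyl ring, and C3 keeps its ethoxy group. I note that down and move on.

Now the saddle point. There the reacting atoms form a ring of five atoms. That structure and the minima on both sides were optimised at B3LYP-D3(BJ)/def2-SVP. Every other level is a single point on those geometries. I have three questions. How high is the barrier at the geometry's own level? What does each of the other levels give? And how far does each of them stand from the geometry's own level?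

Energies are given in electronic energy at B3LYP-D3(BJ)/def2-SVP in the gas phase and a barrier is counted from the separated molecules, unless something else is named.

I take the saddle point first. The calculation gives a barrier of 12.4 kcal/mol in electronic energy above the separated molecules at B3LYP-D3(BJ)/def2-SVP in the gas phase. Now I go through the single points, one name after another. The first of them comes to a barrier of 16.6 kcal/mol in electronic energy above the separated molecules at B3LYP/6-31G(d)//B3LYP-D3(BJ)/def2-SVP in the gas phase. The second yields a barrier of 16.4 kcal/mol in electronic energy above the separated molecules at M06-2X/6-31G(d)//B3LYP-D3(BJ)/def2-SVP in the gas phase. The third stands at a barrier of 16.5 kcal/mol in electronic energy above the separated molecules at ωB97X-D/def2-SVP//B3LYP-D3(BJ)/def2-SVP in the gas phase.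

Next I turn to the two ends of the path, reactants against product. I keep the same order. The geometry's own level has a reaction energy that comes to -76.9 kcal/mol in electronic energy between the separate, relaxed molecules of the two sides at B3LYP-D3(BJ)/def2-SVP in the gas phase. The first single point has a reaction energy that comes to -73.4 kcal/mol in electronic energy between the separate, relaxed molecules of the two sides at B3LYP/6-31G(d)//B3LYP-D3(BJ)/def2-SVP in the gas phase. The second has a reaction energy that comes to -82.4 kcal/mol in electronic energy between the separate, relaxed molecules of the two sides at M06-2X/6-31G(d)//B3LYP-D3(BJ)/def2-SVP in the gas phase. The third has a reaction energy that comes to -83.7 kcal/mol in electronic energy between the separate, relaxed molecules of the two sides at ωB97X-D/def2-SVP//B3LYP-D3(BJ)/def2-SVP in the gas phase.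

That leaves the third question, and I return to the saddle point for it. I set each single point against the geometry's own level, in the same order as before. Going from B3LYP-D3(BJ)/def2-SVP to B3LYP/6-31G(d)//B3LYP-D3(BJ)/def2-SVP, in electronic energy in the gas phase, raises the barrier, counted from the separated molecules, by 4.2 kcal/mol. Then the second one: going from B3LYP-D3(BJ)/def2-SVP to M06-2X/6-31G(d)//B3LYP-D3(BJ)/def2-SVP, in electronic energy in the gas phase, raises the barrier, counted from the separated molecules, by 4.0 kcal/mol. And the third: going from B3LYP-D3(BJ)/def2-SVP to ωB97X-D/def2-SVP//B3LYP-D3(BJ)/def2-SVP, in electronic energy in the gas phase, raises the barrier, counted from the separated molecules, by 4.1 kcal/mol. Outside that comparison, ωB97M-V/def2-TZVP, which benchmarks usually find more accurate, gives this step a barrier of 18.4 kcal/mol and a reaction energy of -77.8 kcal/mol on the same geometries.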